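The ring of atoms in which the bonds change belongs to the single reactant, and the step as drawn is `C[CH:7]1[NH:4][C:6](=O)[CH:5]1O>>C/[CH:7]=[CH:5]/O.O=[C:6]=[NH:4]`. In this step a carbon-carbon bond breaks, a carbon-nitrogen bond breaks, a carbon-carbon single bond becomes a double bond and a carbon-nitrogen single bond becomes a double bond; the steps of its class, steps that start from one molecule, taken from two public data sets and computed anew, all share this pattern of bonds between the same elements. Of a structure only the changing bonds, and which of them have an atom in common, decide on membership; 9 non-hydrogen atoms is the largest member's size. The reactant is a four-membered cyclic amide, a beta-lactam, whose ring runs from N4 through C6, C5 and C7 back to N4. C6 is the carbonyl carbon, bonded to N4 and to C5. N4 carries one hydrogen. C5 carries a hydroxyl group and one hydrogen, and C7 carries a methyl group and one hydrogen. The two bonds that break, C5-C6 and C7-N4, lie on opposite edges of this ring and share no atom. The other two edges, C5-C7 and N4-C6, each rise to a double bond. At the saddle point the reacting atoms C5, C6, C7 and N4 form a ring of four atoms. The products are two open-chain molecules: `C/[CH:7]=[CH:5]/O` is an enol whose new double bond joins C5, bearing the hydroxyl group, to C7, bearing the methyl group, the two groups trans as drawn; `[NH:4]=[C:6]=O` is isocyanic acid, in which C6 bears double bonds to oxygen and to N4, and N4 bears its hydrogen. The two barriers told here count from the minimum at the reactant end of the path; in this class one molecule passes through the saddle point; all at B3LYP-D3(BJ)/def2-SVP in the gas phase, the geometries and harmonic frequencies too. The energy that vibrations keep at absolute zero, the zero-point energy, differs between starting point and saddle point: that difference is added to the electronic barrier. This step's barrier goes from 45.1 kcal/mol in electronic energy to 42.7 kcal/mol with zero-point energy: by -2.4 kcal/mol. 77 of this class's steps give a median correction of -3.1 kcal/mol; their middle four fifths span -3.9 kcal/mol to -1.9 kcal/mol; the step told here lies inside that range. With 3.1 kcal/mol taken off, the electronic barrier met the barrier with zero-point energy within 1.2 kcal/mol in at least four of five counted steps; the same serves for a further step of the class. What the median correction gives here, 42.0 kcal/mol, misses the computed 42.7 kcal/mol by 0.7 kcal/mol: inside the margin.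

How often such an estimate holds was counted on some computed cases of the class; for further cases it may hold less often.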